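Here is the reaction as drawn, and you can begin by asking which groups sit at its reacting atoms: `CC(=O)N(C)[c:9]1[n:11][n:4][cH:5][n:6][n:2]1.[CH:7]#[CH:8]>>CC(=O)N(C)[C@:9]12[N:11]=[N:4][C@H:5]([N:6]=[N:2]1)[CH:8]=[CH:7]2`. As drawn, from left to right, this step is a Diels-Alder reaction of an azine with an alkyne.

What is the first molecule? It is a tetrazine, a six-membered ring of two carbons and four nitrogens, with C9 bonded to N2 and N11, and C5 bonded to N4 and N6. C9 carries a nitrogen that bears a methyl group and an acetyl group, while C5 carries one hydrogen. What is the partner? It is ethyne, with C7 and C8 joined by a triple bond and one hydrogen on each carbon.

Which bonds form? There are two: C9-C7 and C5-C8. What happens to the alkyne? C7-C8 drops to a double bond. And the tetrazine ring? C9-N2, C9-N11, N6-C5 and N4-C5 each drop to a single bond, and N2-N6 and N11-N4 each rise to a double bond. What do you get? The product has C9 and C5 as bridgeheads, joined by three bridges of two atoms each: two nitrogen pairs and one carbon pair.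

Every structure stays as optimised in the gas phase; a solvent model changes the energy alone; the barriers told here are electronic energies, all at B3LYP-D3(BJ)/def2-SVP; each barrier stands above the separated molecules. For this step a barrier of 14.4 kcal/mol in a conductor-like polarizable continuum model of acetonitrile stands beside one of 17.1 kcal/mol in the SMD (solvation model based on density) continuum model of acetonitrile, a shift of +2.7 kcal/mol with the change of model. In the class as counted, 57 steps, the shifts centre on a median of +2.0 kcal/mol, with eight of ten inside +1.4 kcal/mol to +2.5 kcal/mol; this step is one of the counted; it lies above that span. As for a further step of this class, the class's rule gives that step's barrier in the SMD model of acetonitrile as the one in the conductor-like model of acetonitrile plus 2.0 kcal/mol, plus or minus 0.6 kcal/mol, the span's greatest distance from the median; the margin is as wide as the shift scatters in the class and says nothing of a model's accuracy. Taking this step as the case, 14.4 kcal/mol plus 2.0 kcal/mol is 16.4 kcal/mol; the calculation in the SMD model of acetonitrile gives 17.1 kcal/mol, and that leaves 0.7 kcal/mol, outside the margin; without the 2.0 kcal/mol of the rule the gap is 2.7 kcal/mol.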